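The bonds to be made and broken are read from the reaction `N1(/C(=C2\SC(=S)N(C[CH:6]=[CH2:9])C2)C=CC=C1)C.c1(F)ccc(cc1)[C:2]#[N+:8][O-:1]>>[O:1]1[C@@H:6]([CH2:9][C:2](=[N:8]1)c1ccc(F)cc1)CN1C(=S)S/C(C1)=C1\N(C=CC=C1)C`. C9-C2 and C6-O1 form, and no bond is drawn as breaking. In kind, the step is a cycloaddition of a nitrile oxide to a terminal alkene.

On the substrate, C9 is the terminal alkene carbon and carries two hydrogens. C6 is the inner alkene carbon, joined through a methylene group to the nitrogen of the sulfur-bearing ring. On the fluorophenyl nitrile oxide, C2 carries the fluorophenyl ring and is triply bonded to N8; N8 bears the formal positive charge and O1 the formal negative charge. The drawing places O1 on C6, the substituted alkene carbon, and C2 on the unsubstituted C9. In the product, C9-C6 becomes a single bond and C2-N8 is drawn double. N8-O1 is drawn single on both sides, and its state at the transition state is a question for the calculation. The product carries a new five-membered ring holding one oxygen and one nitrogen. Both geometries and energies stem from OrbMol v2, which is a neural network potential. The potential mimics ωB97M-V with def2-TZVPD. A small network trained on similar steps at the potential's target DFT level corrected geometries and energies alike.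

How far apart are the atoms of the new bonds at the saddle point? The transition state has lengths of 2.18 Å for C9-C2 and 2.35 Å for C6-O1. Beside these stand C9-C2 at 1.51 Å at the product end and C6-O1 at 1.45 Å at the end of the path.

What do the bonds look like in electronic terms at that geometry? For this question, charges and Wiberg bond orders are from GFN2-xTB. The new bonds show a bond order of 0.25 for C9-C2 in the transition structure and a bond order of 0.16 for C6-O1. The bonds within the two reacting units show a bond order of 1.71 for C9-C6, a bond order of 2.06 for C2-N8 and a bond order of 1.37 for N8-O1.

Which partner gives electrons? In the calculation, the substrate has given up electron density at the saddle point, and the fluorophenyl nitrile oxide has taken up electron density at the saddle point.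

How high is the barrier, and where does the step finish? For the energies, the zero is the complex of both partners, in gas-phase electronic energy. The computation yields an activation barrier of 16.9 kcal/mol. For the step as a whole, the optimised structures give a reaction energy of -49.0 kcal/mol, between the two end minima. The start is one located arrangement of the partners, in one conformer, which need not be the lowest.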